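What has to change in `C[S@@:5](=[O:7])[CH2:6][CH2:8]c1ccccc1F>>C[S:5][OH:7].Fc1ccccc1[CH:8]=[CH2:6]`, and what does the barrier of this step look like?

H8-O7 forms, while H8-C8 and C6-S5 break. The step drawn here, read from left to right, is a sulfoxide syn elimination. One molecule goes in and two come out. In the reactant, S5 is a stereocentre bearing a methyl group, the oxygen O7 and the methylene carbon C6. C6 is bonded to C8, a second methylene carbon, and C8 carries a benzene ring with a fluorine on the ring carbon next to the point of attachment. H8 is one of the two hydrogens on C8, and it passes from C8 to O7. The sulfur-oxygen bond is drawn double in the reactant and single in the sulfur product, methanesulfenic acid, where S5 bears the methyl group and O7 bears the former H8. On the carbon side, C8-C6 rises to a double bond. The product there is a styrene: C8 bears the fluorinated ring and one hydrogen, and C6 is a methylene end with two hydrogens. Neither product has a stereocentre as drawn.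

The geometries are those optimised in the gas phase, and a solvent model enters by single-point energies on them; one level serves throughout, B3LYP-D3(BJ)/def2-SVP, and the energies are electronic; barriers are heights above the reactant at its lowest located minimum. For this step a barrier of 24.5 kcal/mol in the gas phase stands beside one of 24.9 kcal/mol in a conductor-like polarizable continuum model of toluene, a shift of +0.4 kcal/mol with the change of medium. Across the 106 steps counted in this class, this change of medium moves the barrier by +1.1 kcal/mol in the median; +0.4 kcal/mol to +1.6 kcal/mol covers eight of ten steps; this step is one of the counted; it lies at the lower edge of that span. With a further step of the class in view, the estimate of the barrier in the conductor-like model of toluene is the value in the gas phase plus 1.1 kcal/mol, plus or minus 0.7 kcal/mol (so far does the span reach from its median); the margin tells how well the one medium's barrier can stand in for the other's, nothing on the continuum model's accuracy; the margin of this class is larger than half of its median shift (0.7 kcal/mol against 1.1 kcal/mol): in eight of ten counted steps the barrier shifts the same way, by +0.4 kcal/mol at one end and +1.6 kcal/mol at the other. With this step's own numbers the rule reads 24.5 kcal/mol plus 1.1 kcal/mol, or 25.6 kcal/mol, while the conductor-like model of toluene gives 24.9 kcal/mol, and that leaves 0.7 kcal/mol, inside the margin; without the 1.1 kcal/mol of the rule the gap is 0.4 kcal/mol, the smaller of the two: here the 1.1 kcal/mol takes the estimate further off. This step's gas-phase barrier is better taken from ωB97M-V/def2-TZVP, which on the same geometries gives 35.1 kcal/mol.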